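In `C[C:8]#[N+:2][CH-:7]/[C:5](C)=[C:6](/c1cccc(C#N)c1)[CH3:1]>>C/[CH:8]=[N:2]/[CH:7]=[C:5](/C)[C:6](c1cccc(C#N)c1)=[CH2:1]`, H1-C8 has to form and H1-C1 has to break. As drawn, from left to right, this step is a [1,6] shift of hydrogen from a methyl group, cis to the dipole on the far carbon of the vinyl group, to the nitrile carbon of a C-vinyl nitrile ylide, giving a 2-azatriene. Along the chain of carbons, C1-C6 rises to a double bond, C6-C5 drops to a single bond and C5-C7 rises to a double bond, while at the nitrile end N2-C8 drops from a triple to a double bond. How high is the barrier of this one saddle point? What becomes of that number once vibrations enter the energy, once another level of theory is applied to the same geometries, and once a continuum medium is included?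

To begin with a convention, unless something else is named, barriers are counted from the reactant at its lowest located minimum and given in electronic energy, in the gas phase, at ωB97M-V/def2-TZVP//B3LYP-D3(BJ)/def2-SVP. The calculation finds a 13.7 kcal/mol barrier at ωB97M-V/def2-TZVP//B3LYP-D3(BJ)/def2-SVP in the gas phase, in electronic energy, above the reactant at its lowest located minimum. Adding the vibrational ground state to each structure gives an 11.5 kcal/mol barrier at ωB97M-V/def2-TZVP//B3LYP-D3(BJ)/def2-SVP in the gas phase, in electronic energy with zero-point energy, above the reactant at its lowest located minimum. Going from electronic energy to electronic energy with zero-point energy at B3LYP-D3(BJ)/def2-SVP in the gas phase lowers the barrier, counted from the reactant at its lowest located minimum, by 2.2 kcal/mol. The next kind of energy is enthalpy, with a 10.6 kcal/mol barrier at ωB97M-V/def2-TZVP//B3LYP-D3(BJ)/def2-SVP in the gas phase, in enthalpy, above the reactant at its lowest located minimum. Going from electronic energy to enthalpy at B3LYP-D3(BJ)/def2-SVP in the gas phase lowers the barrier, counted from the reactant at its lowest located minimum, by 3.1 kcal/mol. Free energy comes next, and the saddle point then stands at a 13.1 kcal/mol barrier at ωB97M-V/def2-TZVP//B3LYP-D3(BJ)/def2-SVP in the gas phase, in free energy (harmonic, 1 atm), above the reactant at its lowest located minimum. Going from electronic energy to free energy (harmonic, 1 atm) at B3LYP-D3(BJ)/def2-SVP in the gas phase moves the barrier, counted from the reactant at its lowest located minimum, by 0.6 kcal/mol: the two values count as about the same.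

The treatment of low modes after Grimme places the entropy of each vibration between that of a harmonic oscillator and that of a free rotor, closer to the rotor the softer the vibration, while zero-point energy and enthalpy stay harmonic. This treatment yields a 12.7 kcal/mol barrier at ωB97M-V/def2-TZVP//B3LYP-D3(BJ)/def2-SVP in the gas phase, in free energy (low modes after Grimme, 1 atm), above the reactant at its lowest located minimum. The standard state is the remaining choice, and the molar one gives a 13.1 kcal/mol barrier at ωB97M-V/def2-TZVP//B3LYP-D3(BJ)/def2-SVP in the gas phase, in free energy (harmonic, 1 M), above the reactant at its lowest located minimum. With both choices made, the step has a 12.7 kcal/mol barrier at ωB97M-V/def2-TZVP//B3LYP-D3(BJ)/def2-SVP in the gas phase, in free energy (low modes after Grimme, 1 M), above the reactant at its lowest located minimum.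

What of the level of theory? Level after level on the same structures (the saddle point and the minima on both sides, from B3LYP-D3(BJ)/def2-SVP), the barrier in electronic energy above the reactant at its lowest located minimum in the gas phase reads 11.5 kcal/mol at B3LYP-D3(BJ)/def2-SVP, 11.3 kcal/mol at B3LYP-D3(BJ)/6-31G(d), 10.9 kcal/mol at PBE0-D3(BJ)/def2-TZVP, 11.8 kcal/mol at ωB97X-D/def2-SVP and 13.7 kcal/mol at ωB97M-V/def2-TZVP. Within one functional, in electronic energy in the gas phase, the change from B3LYP-D3(BJ)/def2-SVP to B3LYP-D3(BJ)/6-31G(d)//B3LYP-D3(BJ)/def2-SVP moves the barrier, counted from the reactant at its lowest located minimum, by 0.2 kcal/mol: the two values count as about the same. Two further comparisons stand beside it: in electronic energy in the gas phase, the change from B3LYP-D3(BJ)/def2-SVP to PBE0-D3(BJ)/def2-TZVP//B3LYP-D3(BJ)/def2-SVP moves the barrier, counted from the reactant at its lowest located minimum, by 0.6 kcal/mol: the two values count as about the same, and in electronic energy in the gas phase, the change from B3LYP-D3(BJ)/def2-SVP to ωB97X-D/def2-SVP//B3LYP-D3(BJ)/def2-SVP moves the barrier, counted from the reactant at its lowest located minimum, by 0.3 kcal/mol: the two values count as about the same.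

Continuum solvent comes last: at B3LYP-D3(BJ)/def2-SVP, in electronic energy, a conductor-like polarizable continuum model of acetonitrile in place of the gas phase moves the barrier, counted from the reactant at its lowest located minimum, by 0.9 kcal/mol: the two values count as about the same, and at B3LYP-D3(BJ)/def2-SVP, in electronic energy, the SMD (solvation model based on density) continuum model of acetonitrile in place of the gas phase raises the barrier, counted from the reactant at its lowest located minimum, by 1.5 kcal/mol. The second solvent repeats the pair of models: at B3LYP-D3(BJ)/def2-SVP, in electronic energy, a conductor-like polarizable continuum model of toluene in place of the gas phase moves the barrier, counted from the reactant at its lowest located minimum, by 0.5 kcal/mol: the two values count as about the same, and at B3LYP-D3(BJ)/def2-SVP, in electronic energy, the SMD (solvation model based on density) continuum model of toluene in place of the gas phase raises the barrier, counted from the reactant at its lowest located minimum, by 1.2 kcal/mol.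

The hydrogen transfer ends in the product `C=C(/C(C)=C\N=C\C)c1cccc(C#N)c1`. The step has a reaction energy of -20.1 kcal/mol at B3LYP-D3(BJ)/def2-SVP in the gas phase, in electronic energy, between the minima at the two ends of the path. The step also has a reaction energy of -26.4 kcal/mol at ωB97M-V/def2-TZVP//B3LYP-D3(BJ)/def2-SVP in the gas phase, in electronic energy, between the minima at the two ends of the path.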